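In `COC(=O)[C@H:10]1[CH2:2][C@@H:5]2[CH:1]=[CH:9][C@H:7]1[CH:8]=[CH:6]2>>COC(=O)[CH:10]=[CH2:2].[cH:5]1[cH:1][cH:9][cH:7][cH:8][cH:6]1`, the methyl ester group sits on C10, which also carries one hydrogen, and its neighbour C2 is a methylene carbon. C2 is bonded to the bridgehead carbon C5 and C10 to the bridgehead carbon C7, and each bridgehead carries one hydrogen. Three two-carbon bridges join C5 and C7: C2 with C10, C1 with C9, and C6 with C8, and the last two of these are drawn as double bonds.

The step drawn here, read from left to right, is a retro-Diels-Alder loss of an alkene from a bicyclooctadiene to an arene.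

Two bonds break, C5-C2 and C7-C10, and this cuts the bridge with the ester group away from both bridgeheads. C10-C2 rises to a double bond in methyl acrylate, `[CH2:2]=[CH:10]C(=O)OC`, where C10 bears the ester group and one hydrogen and C2 is a methylene end. The carbons C5, C1, C9, C7, C8 and C6 make up the new benzene ring of `[cH:5]1[cH:1][cH:9][cH:7][cH:8][cH:6]1`. C5-C1, C5-C6, C9-C7 and C7-C8 gain double-bond character, while C1-C9 and C8-C6 give some up. C5 and C7 now bear one hydrogen each as their only bond outside the ring.

Barriers from the reactant at its lowest located minimum, in electronic energy, in the gas phase, on geometries optimised at B3LYP-D3(BJ)/def2-SVP.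

Between B3LYP-D3(BJ)/def2-SVP and B3LYP-D3(BJ)/def2-TZVP this step's barrier moves by -2.5 kcal/mol: from 22.6 kcal/mol to 20.1 kcal/mol.

For that change the class's median is -2.5 kcal/mol over 124 steps computed alike; eight of ten lie between -2.8 kcal/mol and -2.2 kcal/mol; this step lies inside that span.

What carries over to a next step computed alike is the barrier at B3LYP-D3(BJ)/def2-SVP plus the class's median, with an allowance of 0.3 kcal/mol, as an estimate of the barrier at B3LYP-D3(BJ)/def2-TZVP: it held in eight of ten or more of these steps.

Left as it stands, this step's 22.6 kcal/mol at B3LYP-D3(BJ)/def2-SVP lies 2.5 kcal/mol from its barrier at B3LYP-D3(BJ)/def2-TZVP; the class's median added gives a sum of 20.1 kcal/mol, 0.0 kcal/mol away: within the allowance.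

This step is one of the 124 steps counted. On the same geometries the more reliable ωB97M-V/def2-TZVP gives this step a barrier of 30.0 kcal/mol.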